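In `c1ccc([C:5]#[N+:7][N-:2][C:4](c2ccco2)=[CH2:1])cc1>>c1ccc([C:5]2=[N:7][N:2]=[C:4](c3ccco3)[CH2:1]2)cc1`, which bonds have to be made and broken, and how far does the barrier of this step depend on the kind of calculation?

The step drawn here, read from left to right, is a 1,5-electrocyclisation of an N-vinyl nitrile imine.

Let us take the bonds one at a time. C5-C1 is the one new bond that has to be made, a carbon-carbon link between the two ends of an open chain. No bond has to be broken outright; three bonds change their order instead. C5-N7, a triple bond in the reactant, drops to a double bond. C4-C1, the carbon-carbon double bond, drops to a single bond. N2-C4, a single bond as drawn, rises to a double bond.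

Now look at the reactant itself. Five atoms make up the open chain: C5, N7, N2, C4 and C1, in that order. C5 carries a phenyl ring beside its triple bond to N7. N7 bears a formal positive charge and N2, bonded to it, a formal negative charge, so the reactant is a neutral molecule with separated charges. C4 carries a furan ring, joined through the ring carbon next to the ring oxygen, and C1 is a methylene end with two hydrogens.

The formal charges are gone in the product, a ring of five atoms with its two nitrogens side by side. C1 remains a methylene, now the one saturated ring atom between C5, which keeps the phenyl ring, and C4, which keeps the furan ring.

Geometries from B3LYP-D3(BJ)/def2-SVP; on them electronic energies in the gas phase, barriers from the reactant at its lowest located minimum.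

The barrier of this step: 18.2 kcal/mol at B3LYP/def2-SVP; 16.3 kcal/mol at B3LYP-D3(BJ)/def2-SVP; the move, -1.9 kcal/mol.

For that change the class's median is -1.5 kcal/mol over 100 steps computed alike; eight of ten lie between -2.0 kcal/mol and -0.7 kcal/mol; this step lies inside that span.

Add the class's median to a barrier at B3LYP/def2-SVP: in eight of ten or more of these steps the sum lay within 0.8 kcal/mol of the barrier at B3LYP-D3(BJ)/def2-SVP; on a next step of the class allow for as much.

For this step too the sum came within the allowance: 16.7 kcal/mol, 0.4 kcal/mol from its barrier at B3LYP-D3(BJ)/def2-SVP; without the median added the miss is 1.9 kcal/mol; this step is one of the 100 steps counted.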